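Start with the molecule as drawn, `[N-:6]=[N+:3]=[N:4][C:1](=O)[CH2:5]C1CCCC1`. C1 is the carbonyl carbon, and it carries three things: the oxygen, the azide chain through N4, and the methylene C5. C5 in turn is bonded to a cyclopentane ring, a plain ring of five carbons with no other group on it. Along the azide chain, N4 is joined to N3, and N3 to the end nitrogen N6. On the other side of the arrow stand `N#N` and `O=C=NCC1CCCC1`.

As drawn, from left to right, this step is a Curtius rearrangement.

Reading the two sides against each other, C5-C1 breaks, C5-N4 forms and N4-N3 breaks. C1-N4 rises to a double bond, and N3 and N6 leave as dinitrogen. The methylene carbon has swapped a carbon partner for a nitrogen one, and the ring comes along with it.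

The forecaster reasoned that these bonds change in one movement. It reasoned that this single movement keeps the barrier in check. The forecaster judged that a primary carbon like C5 migrates reasonably but not exceptionally well. The forecaster thought the ring too distant to matter much. Dinitrogen should be a very good thing to lose. The forecaster expected the products to lie strongly below the azide in electronic energy alone. The forecaster reasoned that a weak nitrogen-nitrogen bond gives way to the triple bond of dinitrogen and a stable isocyanate.

A bare barrier means little to me until I know how it was counted. Energies are given in electronic energy at ωB97M-V/def2-TZVP//B3LYP-D3(BJ)/def2-SVP in the gas phase, unless something else is named, and a barrier is counted from the minimum at the reactant end of the path.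

For this step the calculation finds a 27.4 kcal/mol barrier in electronic energy above the minimum at the reactant end of the path at ωB97M-V/def2-TZVP//B3LYP-D3(BJ)/def2-SVP in the gas phase. The blind forecast of 28.0 kcal/mol for the barrier in electronic energy above the minimum at the reactant end of the path at ωB97M-V/def2-TZVP//B3LYP-D3(BJ)/def2-SVP in the gas phase lies 0.6 kcal/mol over the calculated value and counts as a hit.

For the overall change the calculation arrives at a -53.8 kcal/mol reaction energy in electronic energy between the minima at the two ends of the path at ωB97M-V/def2-TZVP//B3LYP-D3(BJ)/def2-SVP in the gas phase. As for the overall balance, the blind forecast of -35.0 kcal/mol for the reaction energy in electronic energy between the minima at the two ends of the path at ωB97M-V/def2-TZVP//B3LYP-D3(BJ)/def2-SVP in the gas phase lies 18.8 kcal/mol over the calculated value.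

How far does the quoted barrier move if I keep the structures and change the method? The geometries stay put, and only the energy evaluation differs. On the geometries optimised at B3LYP-D3(BJ)/def2-SVP, the saddle point's and those of the minima on both sides, the barrier in electronic energy above the minimum at the reactant end of the path in the gas phase comes to 35.7 kcal/mol at B3LYP-D3(BJ)/def2-SVP, 29.9 kcal/mol at B3LYP-D3(BJ)/def2-TZVP, 29.6 kcal/mol at M06-2X/6-311+G(d,p), 38.5 kcal/mol at ωB97X-D/def2-SVP and 27.4 kcal/mol at ωB97M-V/def2-TZVP.

Each shift below is counted against the level the geometries came from. First, in electronic energy in the gas phase, the change from B3LYP-D3(BJ)/def2-SVP to B3LYP-D3(BJ)/def2-TZVP//B3LYP-D3(BJ)/def2-SVP lowers the barrier, counted from the minimum at the reactant end of the path, by 5.8 kcal/mol. Second, in electronic energy in the gas phase, the change from B3LYP-D3(BJ)/def2-SVP to M06-2X/6-311+G(d,p)//B3LYP-D3(BJ)/def2-SVP lowers the barrier, counted from the minimum at the reactant end of the path, by 6.1 kcal/mol. Third, in electronic energy in the gas phase, the change from B3LYP-D3(BJ)/def2-SVP to ωB97X-D/def2-SVP//B3LYP-D3(BJ)/def2-SVP raises the barrier, counted from the minimum at the reactant end of the path, by 2.8 kcal/mol.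

Last comes the medium, with two solvents and two continuum models for each. With the first solvent, going from the gas phase to a conductor-like polarizable continuum model of toluene at B3LYP-D3(BJ)/def2-SVP, in electronic energy, moves the barrier, counted from the minimum at the reactant end of the path, by 0.8 kcal/mol, which counts as about the same. In the same solvent, going from the gas phase to the SMD (solvation model based on density) continuum model of toluene at B3LYP-D3(BJ)/def2-SVP, in electronic energy, moves the barrier, counted from the minimum at the reactant end of the path, by 0.5 kcal/mol, which counts as about the same. Turning to the other solvent, going from the gas phase to a conductor-like polarizable continuum model of acetonitrile at B3LYP-D3(BJ)/def2-SVP, in electronic energy, lowers the barrier, counted from the minimum at the reactant end of the path, by 1.4 kcal/mol. There, going from the gas phase to the SMD (solvation model based on density) continuum model of acetonitrile at B3LYP-D3(BJ)/def2-SVP, in electronic energy, moves the barrier, counted from the minimum at the reactant end of the path, by 1.0 kcal/mol, which counts as about the same.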